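`COC/[CH:6]=[N+:3]1\CCC(=O)[N-:5]1.C[N:7]=[CH2:9]`

Let us start with what sits on the reacting atoms. C6 carries a hydrogen and a methoxymethyl group and is double-bonded to N3, the positive ring nitrogen. N5, the negative nitrogen, stands in the same five-membered ring, bonded to N3 and to the carbonyl carbon. In the partner, N7 carries a methyl group and C9 is a methylene end. We write the whole thing on the board: `COC/[CH:6]=[N+:3]1\CCC(=O)[N-:5]1.C[N:7]=[CH2:9]>>COC[C@H:6]1[N:3]2CCC(=O)[N:5]2[CH2:9][N:7]1C`.

The step drawn here, read from left to right, is a 1,3-dipolar cycloaddition of an azomethine imine to an imine.

C6-N7 forms and N5-C9 forms, and a new ring closes. C6-N3 drops to a single bond, and N7-C9 drops to a single bond. The saddle point between the two ends has the endo shape. How high is it? And how many numbers can stand for that height, once we vary the kind of energy and the place we count from?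

The level is ωB97M-V/def2-TZVP//B3LYP-D3(BJ)/def2-SVP in the gas phase, the energies are given in electronic energy and a barrier is counted from the separated molecules, unless something else is named. In the calculation the step has a 6.6 kcal/mol barrier at ωB97M-V/def2-TZVP//B3LYP-D3(BJ)/def2-SVP in the gas phase, in electronic energy, above the separated molecules.

Now we walk through the kinds of energy. Zero-point energy is the vibrational energy that a molecule keeps even in its lowest state. With that term the step carries an 8.8 kcal/mol barrier at ωB97M-V/def2-TZVP//B3LYP-D3(BJ)/def2-SVP in the gas phase, in electronic energy with zero-point energy, above the separated molecules. Enthalpy comes next, with an 8.0 kcal/mol barrier at ωB97M-V/def2-TZVP//B3LYP-D3(BJ)/def2-SVP in the gas phase, in enthalpy, above the separated molecules. For free energy we write down a 21.7 kcal/mol barrier at ωB97M-V/def2-TZVP//B3LYP-D3(BJ)/def2-SVP in the gas phase, in free energy (harmonic, 1 atm), above the separated molecules. The treatment of the low modes leads to a 21.9 kcal/mol barrier at ωB97M-V/def2-TZVP//B3LYP-D3(BJ)/def2-SVP in the gas phase, in free energy (low modes after Grimme, 1 atm), above the separated molecules. The change of standard state brings us to a 19.8 kcal/mol barrier at ωB97M-V/def2-TZVP//B3LYP-D3(BJ)/def2-SVP in the gas phase, in free energy (harmonic, 1 M), above the separated molecules. Both changes at once leave us with a 20.0 kcal/mol barrier at ωB97M-V/def2-TZVP//B3LYP-D3(BJ)/def2-SVP in the gas phase, in free energy (low modes after Grimme, 1 M), above the separated molecules.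

So far our zero has been the separated molecules. The other candidate is the complex that the two partners form. How far apart do these two zeros lie? Counted from the complex of the two partners the barrier in electronic energy at B3LYP-D3(BJ)/def2-SVP in the gas phase is 7.6 kcal/mol higher than counted from the separated molecules. One caution: in a basis of this size each partner borrows the other's basis functions once the two are close, which lowers the complex and the transition state by a few kcal/mol against the separated molecules (basis-set superposition). The complex is a minimum of its own, and the count can start there. Taken from that minimum, the step shows a 12.9 kcal/mol barrier at ωB97M-V/def2-TZVP//B3LYP-D3(BJ)/def2-SVP in the gas phase, in electronic energy, above the complex of the two partners. The free-energy count from the same start stands at a 17.1 kcal/mol barrier at ωB97M-V/def2-TZVP//B3LYP-D3(BJ)/def2-SVP in the gas phase, in free energy (harmonic, 1 M), above the complex of the two partners.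

Where does the step lead? We note a -22.7 kcal/mol reaction energy at B3LYP-D3(BJ)/def2-SVP in the gas phase, in electronic energy, between the minima at the two ends of the path. We also note a -27.4 kcal/mol reaction energy at ωB97M-V/def2-TZVP//B3LYP-D3(BJ)/def2-SVP in the gas phase, in electronic energy, between the minima at the two ends of the path.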